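How far off was a forecast made from the structures alone for this step, and in which direction?

Let us take it slowly, and begin with what the forecaster had. It was shown the structures and the bonds that change, and it was shown no number of the calculation. This is the reaction it saw: `CC(=O)Oc1c(C(=O)O[C@@H]2[C@H]3OC[C@H]([C@H]3OC2)OC(=O)c2cc(n[c:4](c2)[Cl:6])C)cccc1.C[S-:3]>>O1C[C@H]([C@H]2OC[C@H](OC(c3ccccc3OC(=O)C)=O)[C@H]21)OC(c1c[c:4](nc(c1)C)[S:3]C)=O.[Cl-:6]`. What happens here is an attack of an anionic nucleophile at an aromatic carbon that bears a halogen.

Read the drawing with care. The substrate is a large molecule, with a bicyclic core of two five-membered rings that each hold one oxygen. Two ester groups hang on that core. One belongs to a benzene ring with an acetate group, and the other belongs to a six-membered ring with one nitrogen, one methyl group and the chlorine. Cl6 is bonded to C4 in the substrate, and S3 carries the negative charge in the methanethiolate. In the products C4-S3 is a new bond and C4-Cl6 is lost, with chloride as the second product.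

Now follow the forecaster. It reasoned that attack at C4 would let the negative charge move onto the ring nitrogen. The forecaster thought that the ester group could help only through its inductive pull. It reasoned that chloride should be a good leaving group in the gas phase. The forecaster pictured one transition state with both bonds partly changed. It expected C4-S3 to be stretched beyond its final length there, and it expected C4-Cl6 to be clearly lengthened. The forecaster thought that the anion would lose some of its contacts with the hydrogens of the substrate, and that disturbing the ring should cost energy too. It judged that an anion in the gas phase should keep the step fairly easy, and it concluded on one figure for the barrier.

Now we can open the calculation. The measure is gas-phase free energy (low modes treated after Grimme, at 298 K and 1 atm), from the complex of both partners. The geometries and energies were obtained with a neural network potential, OrbMol v2.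

The calculation shows a barrier of 7.4 kcal/mol for this step. The blind guess of 16.0 kcal/mol for the barrier lies 8.6 kcal/mol over the calculated value. For the whole step there is a -41.7 kcal/mol reaction energy, between the minima at either end, the products staying together as one complex. The barrier starts from one conformer and arrangement of the partners, and a lower one is not ruled out.

Now the two changing bonds. Charges and Wiberg bond orders are from GFN2-xTB. The bond that forms comes to C4-S3 at 1.77 Å in the path's last minimum. Beside that stands a C4-S3 bond order of 0.30 in the transition structure. The same structure has a C4-S3 length of 2.43 Å at the saddle point, and the guess of 2.20 Å for C4-S3 is 0.23 Å shorter than the calculated value.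

Next comes the bond that breaks, with C4-Cl6 at 1.74 Å at the reactant end of the path. Then there is a C4-Cl6 bond order of 0.91 at the transition state. That same structure has a C4-Cl6 distance of 1.79 Å at the transition state. As for that length, the forecast of 2.05 Å for C4-Cl6 is 0.26 Å longer than the calculated value. The potential imitates ωB97M-V in def2-TZVPD. A shift fitted to DFT on similar steps lowered the energy of the saddle point by three tenths of a kcal/mol.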